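`[CH2:1]=[CH:6][CH:8]=[CH2:2].O=C/[CH:7]=[CH:4]/Cl`

Look at the two structures with me and take the forecaster's first thought. The forecaster reasoned that the aldehyde group would be the substituent that decides how the two-carbon unit reacts. It reasoned that the pull of this group should be felt most strongly at the carbon one removed from it, C4. From that the forecaster expected C2-C4 to be the shorter of the two new bonds at the saddle point and C1-C7 the longer. What about the chlorine on C4? The forecaster thought that its lone pairs would push some density back into the double bond, but it expected the aldehyde group to outweigh that. On the height of the climb, the forecaster reasoned that a simple diene with a partner of this kind should meet a barrier of middling size, and it expected the exo arrangement and the chlorine to add something to the cost. On the look of the saddle point, the forecaster pictured forming bonds that would still be long while the diene would already be reshaped, and it guessed a central transition state.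

Now let us fix the names and read what is drawn. Partner A is `[CH2:1]=[CH:6][CH:8]=[CH2:2]`, which bears C1, C2, C6 and C8, and partner B is `O=C/[CH:7]=[CH:4]/Cl`, which bears C4 and C7. The whole change is `[CH2:1]=[CH:6][CH:8]=[CH2:2].O=C/[CH:7]=[CH:4]/Cl>>O=C[C@@H:7]1[CH2:1][CH:6]=[CH:8][CH2:2][C@H:4]1Cl`. Two bonds form: C1-C7 forms and C2-C4 forms. Inside the four-carbon chain, C6-C8 rises to a double bond, while C1-C6 drops to a single bond and C8-C2 drops to a single bond. In the other molecule, C7-C4 drops to a single bond. The product as drawn is a ring of six carbons, with the aldehyde group on C7 and the chlorine on C4. The path treated here is the exo one, with the aldehyde's carbonyl group s-cis to the reacting C7-C4 double bond.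

How close have the ends come at the saddle point? Take the bond next to the aldehyde-bearing carbon: the optimised structure has C1-C7 at 2.49 Å at the transition state. The forecast of 2.42 Å for C1-C7 was 0.07 Å too short, which counts as a hit. You can set that length beside the finished bond, where the calculation finds C1-C7 at 1.54 Å at the product end of the path. Now turn to the chlorine-bearing carbon, where the saddle point shows C2-C4 at 2.08 Å at the transition state. On this second distance, the forecast of 2.18 Å for C2-C4 was 0.10 Å too long, which counts as a hit. The motion across the saddle point has a single imaginary frequency of 457i cm-1, and within it C2-C4 makes up 71% of the stretching of the two forming bonds in the imaginary mode.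

How high is the climb? You need a convention before any energy is named: barriers are counted from the separated molecules; unless something else is named they are given in electronic energy, in the gas phase, at PBE0-D3(BJ)/def2-SVP//B3LYP-D3(BJ)/def2-SVP. You meet two values for it, and one of them is a barrier in electronic energy above the separated molecules at B3LYP-D3(BJ)/def2-SVP in the gas phase that comes to 11.8 kcal/mol. Where does that number come from? Split into its parts, the 18.1 kcal/mol of electronic energy to distort partner A, the 12.8 kcal/mol of electronic energy to distort partner B and the electronic interaction energy of -19.1 kcal/mol between them add up to the barrier of 11.8 kcal/mol in electronic energy above the separated molecules at B3LYP-D3(BJ)/def2-SVP in the gas phase. The other value is a barrier in electronic energy above the separated molecules at PBE0-D3(BJ)/def2-SVP//B3LYP-D3(BJ)/def2-SVP in the gas phase that comes to 10.0 kcal/mol. As for the height, the blind forecast of 17.0 kcal/mol for the barrier in electronic energy above the separated molecules at PBE0-D3(BJ)/def2-SVP//B3LYP-D3(BJ)/def2-SVP in the gas phase was 7.0 kcal/mol too high. On the far side of the saddle point the calculation arrives at a reaction energy of -56.5 kcal/mol in electronic energy between the separate, relaxed molecules of the two sides at PBE0-D3(BJ)/def2-SVP//B3LYP-D3(BJ)/def2-SVP in the gas phase.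

One question is left: how far along is the bonding at the saddle point? A word on the measure comes before the answer: the bond orders are of Wiberg's kind, in the IAO basis and the charges are IAO charges, at B3LYP-D3(BJ)/def2-SVP. Bond by bond, C1-C7 has made 26% of its change in bond order at the transition state, and C2-C4 has made 43% of its change in bond order. Over the pair, the two forming bonds have made 35% of their change in bond order on average. Regarding the place of the saddle point on the path, the blind forecast that the transition state would be central does not hold: the saddle point is early. With the geometries unchanged, a better level, ωB97M-V/def2-TZVP, gives this step a barrier of 18.6 kcal/mol and a reaction energy of -47.4 kcal/mol.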